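Three bonds change as drawn in `C[CH2:4][CH2:5][O:2][NH:8][CH:3]=O>>[H]/[N:8]=[O+:2]/[CH2-:5].C[CH2:4][CH:3]=O`: C4-C3 forms, C5-C4 breaks, and N8-C3 breaks. The single reactant `C[CH2:4][CH2:5][O:2][NH:8][CH:3]=O` carries a propyl chain on O2, and O2 is bonded to N8, which bears the formyl carbon C3.

What comes out of these changes? C3 leaves N8 and takes up C4, so the ethyl part of the chain ends on the formyl group and makes `CCC=O`. What stays is the three-atom piece C5, O2, N8, drawn as `[H]/[N:8]=[O+:2]/[CH2-:5]` with a positive formal charge on O2 and a negative one on C5.

Which atoms take part at the saddle point? C3, C4, C5, O2 and N8 are the reacting atoms, and at the saddle point they form a ring of five atoms.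

At which level were the structures found? The saddle point and the minima on both sides of it were optimised at B3LYP-D3(BJ)/def2-SVP in the gas phase. The two other levels are single points on those geometries. How does the barrier move when the level changes, and how high does it stand at each?

A convention comes before any energy: unless something else is named, an energy here is an electronic energy at B3LYP-D3(BJ)/def2-SVP in the gas phase, and a barrier is counted from the minimum at the reactant end of the path.

What does the step to the M06-2X level do? The calculation gives this answer: set against B3LYP-D3(BJ)/def2-SVP, M06-2X/def2-TZVP//B3LYP-D3(BJ)/def2-SVP raises the barrier, counted from the minimum at the reactant end of the path, by 2.3 kcal/mol, both in electronic energy in the gas phase.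

And the step to the level named after it? Here the calculation finds that, set against B3LYP-D3(BJ)/def2-SVP, ωB97M-V/def2-TZVP//B3LYP-D3(BJ)/def2-SVP raises the barrier, counted from the minimum at the reactant end of the path, by 2.5 kcal/mol, both in electronic energy in the gas phase.

How high, then, are the barriers themselves, taken in the same order of levels? According to the calculation, with the saddle point and the minima on both sides kept as optimised at B3LYP-D3(BJ)/def2-SVP, the barrier in electronic energy above the minimum at the reactant end of the path in the gas phase comes to 98.7 kcal/mol at B3LYP-D3(BJ)/def2-SVP, 101.0 kcal/mol at M06-2X/def2-TZVP and 101.2 kcal/mol at ωB97M-V/def2-TZVP.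

What separates the two ends of the path? At the geometry's own level the calculation gives a 68.1 kcal/mol reaction energy in electronic energy between the minima at the two ends of the path at B3LYP-D3(BJ)/def2-SVP in the gas phase. Next comes a 71.5 kcal/mol reaction energy in electronic energy between the minima at the two ends of the path at M06-2X/def2-TZVP//B3LYP-D3(BJ)/def2-SVP in the gas phase. The remaining level yields a 71.0 kcal/mol reaction energy in electronic energy between the minima at the two ends of the path at ωB97M-V/def2-TZVP//B3LYP-D3(BJ)/def2-SVP in the gas phase.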